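Bonds to make and break in `COC/[CH:6]=[CH:7]/[O:1][CH2:9]/[CH:5]=[CH:8]/C>>COC[C@H:6]([C@H:8](C)[CH:5]=[CH2:9])[CH:7]=[O:1]`: C6-C8 forms and O1-C9 breaks. That is one new bond and one lost bond, and the other four changes are changes of order. I walk the chain so I keep the labels straight. C6 and C7 are the vinyl carbons, and C7 sits on the ether oxygen O1. O1 also carries the methylene carbon C9, C9 is joined to C5, and C5 is tied to C8 by the other carbon-carbon double bond. So the reactant is an allyl vinyl ether, and C6, C7, O1, C9, C5 and C8 stand in an open chain with C6 and C8 at its ends. Both double bonds are drawn trans. C6 carries the methoxymethyl group and C8 carries a methyl group, and these two substituted ends are the atoms that meet. Nothing leaves and nothing comes in, so the product is an isomer of the reactant: this is a Claisen rearrangement.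

Now the remaining bonds, one at a time. C7-O1 rises to a double bond, which makes C7 an aldehyde carbon on C6. C6-C7 drops to a single bond. C9-C5 rises to a double bond, which leaves C9 as the methylene end of a vinyl group on C8. C5-C8 drops to a single bond. In the product C6 and C8 each bear four different groups, and both are drawn as defined stereocentres; the reactant has no stereocentre. At the saddle point the reacting atoms form a ring of six atoms, in a boat shape. How high is that boat?

Each number in a solvent rests on single points at the gas-phase geometries, in electronic energy at B3LYP-D3(BJ)/def2-SVP, and is set against the gas phase; the barrier is counted from the minimum at the reactant end of the path; up to 0.5 kcal/mol counts as about the same. The calculation finds a barrier of 30.4 kcal/mol in the gas phase for this rearrangement. With the conductor-like model, acetonitrile lowers the barrier by 2.0 kcal/mol; toluene lowers it by 1.1 kcal/mol. With SMD, acetonitrile lowers the barrier by 1.5 kcal/mol; toluene lowers it by 0.7 kcal/mol. The conductor-like model and SMD lie within 0.5 kcal/mol of each other in the barrier, for each solvent. Charges are IAO charges. The labelled atoms are the six of the chain, namely the vinyl carbons C6 and C7, the ether oxygen O1, the methylene carbon C9 and the alkene carbons C5 and C8, and at them C6-C8 forms, O1-C9 breaks, C7-O1 and C9-C5 rise to double bonds, and C6-C7 and C5-C8 drop to single bonds. The labelled atoms bear 0.21 e more charge, whatever its sign, at the transition state than at the reactant end of the path. Take 100 steps computed alike whose labelled atoms bear over 0.10 e more charge, signs aside, at the transition state: acetonitrile in the conductor-like model lowers the barrier in 64 of them, leaves it about the same in 20 and raises it in 16; this step is among the 64 with the lower barrier; in SMD acetonitrile lowers this step's barrier.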